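`CO[C:9]1=[C:2](OC)[C@@H:8](C(C)C)[C:5]1=O`

I look at the groups before anything else. A methoxy group sits on C9 and another on C2, and these two carbons are joined by the ring double bond. C8 next door carries an isopropyl group and one hydrogen. C5 is the carbonyl carbon, bonded to both C8 and C9. The reactant is a four-membered carbon ring. The step as drawn is `CO[C:9]1=[C:2](OC)[C@@H:8](C(C)C)[C:5]1=O>>CO[C:9](/[C:2](OC)=[CH:8]\C(C)C)=[C:5]=O`.

I read the changes from left to right. C5-C8 breaks. C5-C9 rises to a double bond. C2-C8 rises to a double bond. C9-C2 drops to a single bond. On the right, C5 keeps its oxygen, and C9 keeps its methoxy group.

The step drawn here, read from left to right, is an electrocyclic ring opening of a cyclobutenone to a vinylketene.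

What would the structures alone suggest? The forecaster reasoned that conjugation of the C2 methoxy group with the ring carbonyl would stabilize the closed ring. It thought that the opening would give up part of that conjugation. The forecaster argued that the broken single bond would be replaced only by the weaker second pi bond of a ketene. The methoxy group on C9 should help only modestly on the substituted ketene carbon. The C2 methoxy group would end on an ordinary enol ether, expected to be less stable than the ring system it left. The forecaster concluded that this loss should push the barrier up and leave the product above the reactant.

Now I want the height. Energies are given in electronic energy at ωB97M-V/def2-TZVP//B3LYP-D3(BJ)/def2-SVP in the gas phase, unless something else is named, and a barrier is counted from the reactant at its lowest located minimum. The calculation arrives at a barrier in electronic energy above the reactant at its lowest located minimum at ωB97M-V/def2-TZVP//B3LYP-D3(BJ)/def2-SVP in the gas phase that comes to 34.1 kcal/mol. The blind forecast of 33.0 kcal/mol for the barrier in electronic energy above the reactant at its lowest located minimum at ωB97M-V/def2-TZVP//B3LYP-D3(BJ)/def2-SVP in the gas phase came out 1.1 kcal/mol too low, which counts as a hit.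

I commit to that and ask where the count starts. The other starting point carries a barrier in electronic energy above the minimum at the reactant end of the path at ωB97M-V/def2-TZVP//B3LYP-D3(BJ)/def2-SVP in the gas phase that comes to 34.1 kcal/mol.

Next I keep the geometries and change the level. On the geometries optimised at B3LYP-D3(BJ)/def2-SVP, the saddle point's and those of the minima on both sides, the barrier in electronic energy above the reactant at its lowest located minimum in the gas phase comes to 31.0 kcal/mol at B3LYP-D3(BJ)/def2-SVP, 35.2 kcal/mol at PBE0-D3(BJ)/def2-SVP, 35.6 kcal/mol at ωB97X-D/6-311+G(d,p), 37.6 kcal/mol at ωB97X-D/def2-SVP and 34.1 kcal/mol at ωB97M-V/def2-TZVP. I take the shifts one at a time. Going from B3LYP-D3(BJ)/def2-SVP to PBE0-D3(BJ)/def2-SVP//B3LYP-D3(BJ)/def2-SVP, in electronic energy in the gas phase, raises the barrier, counted from the reactant at its lowest located minimum, by 4.2 kcal/mol. Then going from B3LYP-D3(BJ)/def2-SVP to ωB97X-D/def2-SVP//B3LYP-D3(BJ)/def2-SVP, in electronic energy in the gas phase, raises the barrier, counted from the reactant at its lowest located minimum, by 6.7 kcal/mol. And then going from B3LYP-D3(BJ)/def2-SVP to ωB97X-D/6-311+G(d,p)//B3LYP-D3(BJ)/def2-SVP, in electronic energy in the gas phase, raises the barrier, counted from the reactant at its lowest located minimum, by 4.7 kcal/mol.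

Now I go to where the step leads. The path closes on a reaction energy of 21.0 kcal/mol in electronic energy between the minima at the two ends of the path at ωB97M-V/def2-TZVP//B3LYP-D3(BJ)/def2-SVP in the gas phase. The calculation also holds a reaction energy of 20.3 kcal/mol in electronic energy between the minima at the two ends of the path at B3LYP-D3(BJ)/def2-SVP in the gas phase. I finish the count with a reaction energy of 17.8 kcal/mol in electronic energy between the separate, relaxed molecules of the two sides at ωB97M-V/def2-TZVP//B3LYP-D3(BJ)/def2-SVP in the gas phase. The blind forecast of 8.0 kcal/mol for the reaction energy in electronic energy between the separate, relaxed molecules of the two sides at ωB97M-V/def2-TZVP//B3LYP-D3(BJ)/def2-SVP in the gas phase came out 9.8 kcal/mol too low.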